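On seeing `CO[C@@H](C)N(C)N(C)C` beside `CON(C)[C@@H](C)N(C)C`, the forecaster thought of two groups trading places across one bond that stays. In the labelled reaction `C[O:6][C@@H:2](C)[N:8](C)[N:5](C)C>>C[O:6][N:8](C)[C@@H:2](C)[N:5](C)C`, the methoxy oxygen O6 sits on C2 and the dimethylamino nitrogen N5 sits on N8. In the product each has moved to the neighbouring atom. C2-O6 breaks and N8-N5 breaks, while C2-N5 forms and N8-O6 forms. The four reacting atoms make a ring of four atoms at the transition state.

How would the swap go? The forecaster pictured a single motion in which both groups shift across the bond between C2 and N8. It reasoned that the lone pairs on O6 could start to bind N8 while the oxygen was still partly attached to C2. It reasoned likewise that the lone pair on N5 could reach for C2 while the bond between the two nitrogen atoms loosened.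

How costly should that be? The forecaster argued that C2 would tolerate some positive character at the transition state, since it bears both an oxygen and a nitrogen. The forecaster judged, all the same, that a four-centre migration would lack the relief of a six-electron cycle, so its guessed barrier was set accordingly.

Where should the transition state lie? The forecaster assumed that the bonds given up and the bonds made would come close to even in energy. From a swap of that kind it expected a transition state about midway. It therefore expected N8-N5 to be stretched well beyond its usual length, and it expected N8-O6 to be about equally distant from its final value.

Now to the calculation, beginning with the geometry. At the start, the optimised structure has N8-N5 at 1.40 Å at the reactant end of the path. The saddle point shows N8-N5 at 1.64 Å at the transition state. On this nitrogen-nitrogen distance, the forecast of 1.95 Å for N8-N5 is 0.31 Å longer than the calculated value.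

What of the new bond to oxygen? The same structure has N8-O6 at 2.34 Å, and the path closes with N8-O6 at 1.43 Å at the product end of the path. The blind forecast of 1.95 Å for N8-O6 at the transition state is 0.39 Å shorter than the calculated value.

The other two bonds complete the ring. At the saddle point one finds C2-O6 at 2.28 Å and C2-N5 at 1.58 Å.

How far has each bond come? A convention is needed here: by bond order is meant the Wiberg bond order in the IAO basis, by charge the IAO charge, at B3LYP-D3(BJ)/def2-SVP. On the carbon side, C2-O6 stands at 91% of its change in bond order at the transition state, and C2-N5 stands at 73% of its change in bond order. On the nitrogen side, N8-N5 stands at 30% of its change in bond order, and N8-O6 stands at 7% of its change in bond order. Over the whole ring, on average the four forming and breaking bonds stand at 50% of their change in bond order. As to the place of the saddle point, the blind forecast that the transition state would be central holds: this is a central transition state.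

Where does the charge go while O6 is between its two partners? The oxygen carries -0.40 e on O6 at the reactant end of the path and -0.74 e on O6 at the transition state.

How high is the climb? For the energies, barriers are counted from the minimum at the reactant end of the path; unless something else is named they are given in electronic energy, in the gas phase, at ωB97M-V/def2-TZVP//B3LYP-D3(BJ)/def2-SVP. The two ends of the path are separated by a 14.0 kcal/mol reaction energy in electronic energy between the minima at the two ends of the path at ωB97M-V/def2-TZVP//B3LYP-D3(BJ)/def2-SVP in the gas phase. At this level, the swap is more uphill than the nearly even balance that the forecaster assumed. The computed path has a barrier in electronic energy above the minimum at the reactant end of the path at ωB97M-V/def2-TZVP//B3LYP-D3(BJ)/def2-SVP in the gas phase that comes to 83.5 kcal/mol. The blind forecast of 42.0 kcal/mol for the barrier in electronic energy above the minimum at the reactant end of the path at ωB97M-V/def2-TZVP//B3LYP-D3(BJ)/def2-SVP in the gas phase lies 41.5 kcal/mol under the calculated value.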